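The ylide `C/[N+:9]([CH2-:2])=[CH:7]\C#N` has a positively charged nitrogen, N9, that carries a methyl group and two carbon neighbours. One neighbour, C2, is a methylene end with a formal negative charge. The other, C7, is tied to N9 by a double bond and bears one hydrogen and the cyano group. The alkene `CN(C)C(=O)[CH:8]=[CH2:6]` has a terminal methylene carbon, C6, doubly bonded to C8, and C8 bears one hydrogen and the dimethylamide group. The reacting atoms therefore lie at the two carbon ends of the ylide's three-atom stretch C2, N9, C7 and at the two carbons of the alkene's double bond.

The product `CN(C)C(=O)[C@@H:8]1[C@H:7](C#N)[N:9](C)[CH2:2][CH2:6]1` is a pyrrolidine: its five-membered ring runs C8, C7, N9, C2, C6 and back to C8. The drawing gives the pairing of the ends: C7 is bonded to C8, and C2 is bonded to C6. The cyano group and the dimethylamide group thus stand on neighbouring ring carbons, and C2 and C6 are adjacent ring methylene groups. N9 keeps its methyl group, has three single bonds and carries no formal charge in the product. Two bonds form between the partners, and the double bond of the alkene becomes a single bond. No atom leaves: the product holds every atom of both partners. The cyano group stays on C7, and the carbonyl group of the amide stays on C8. C7 and C8 are stereocentres as drawn, each bearing one hydrogen. The transition state that links the complex of the partners to this product is endo, with the carbonyl group of the amide s-cis to the alkene's double bond.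

Energies are electronic, at B3LYP-D3(BJ)/def2-SVP; the barrier is counted from the complex of the two partners; each number in a solvent rests on single points at the gas-phase geometries and is set against the gas phase; 0.5 kcal/mol or less counts as about the same. The calculation finds a barrier of 3.0 kcal/mol in the gas phase for this step. The conductor-like model lowers the barrier by 0.1 kcal/mol in acetonitrile and leaves it unchanged to the tenth of a kcal/mol in toluene: both count as about the same as in the gas phase. SMD lowers the barrier by 0.1 kcal/mol in acetonitrile and raises it by 0.1 kcal/mol in toluene: both count as about the same as in the gas phase. The conductor-like model and SMD lie within 0.5 kcal/mol of each other in the barrier, for each solvent. The charges are IAO charges. The labelled atoms are C2, N9 and C7 of the ylide and the two alkene carbons C6 and C8; at them, C7-C8 and C2-C6 form and C8-C6 drops to a single bond. Signs aside, the labelled atoms bear 0.12 e less charge at the transition state than at the reactant end of the path. Take 100 steps computed alike whose labelled atoms bear over 0.10 e less charge, signs aside, at the transition state: acetonitrile in the conductor-like model lowers the barrier in 31 of them, leaves it about the same in 36 and raises it in 33; this step is among the 36 with about the same barrier; in SMD acetonitrile leaves this step's barrier about the same.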